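Which bonds have to be made and which broken in `CO[C:3]1=[C:2](OC(C)(C)C)[CH2:4][S:7](=O)(=O)[CH2:8]1>>CO[C:3]([C:2](OC(C)(C)C)=[CH2:4])=[CH2:8].O=[S:7]=O`?

As drawn, from left to right, this step is a cheletropic loss of sulfur dioxide from a 3-sulfolene to a diene.

Two bonds break, C4-S7 and C8-S7, and both belong to S7. No pair of atoms that stands apart on the left is joined on the right, so every other change lies in a bond present on both sides. C4-C2 rises to a double bond, C3-C8 rises to a double bond, and C2-C3 drops to a single bond.

What is the molecule on the left? It is a five-membered ring of four carbons and one sulfur. C2 and C3 share the ring double bond, C2 is joined to C4, and C3 is joined to C8. S7 closes the ring between C4 and C8, and it carries two doubly bonded oxygens.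

What stands on the right? There are two molecules. One is the diene, an open chain running C4, C2, C3, C8, with a methylene end at C4 and another at C8. The other is sulfur dioxide, which consists of S7 and its two oxygens.

What sits at the reacting atoms? C3 carries a methoxy group and C2 a tert-butoxy group, each bound through oxygen. C4 and C8 each carry two hydrogens.

By reaction energy is meant the difference between the separate, relaxed molecules of the two sides; the energies are electronic, in the gas phase; the geometries come from B3LYP-D3(BJ)/def2-SVP and stay the same at both levels.

At B3LYP-D3(BJ)/def2-SVP this step's reaction energy is 3.4 kcal/mol; at ωB97M-V/def2-TZVP it is 12.9 kcal/mol; that is a shift of +9.5 kcal/mol.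

Within the class, over 493 counted steps, shifts run from +7.6 kcal/mol to +10.1 kcal/mol in eight cases of ten, with a median of +8.8 kcal/mol; this step is among those counted and lies inside that span.

Given a further step of the class, the reaction energy at ωB97M-V/def2-TZVP is estimated as the one at B3LYP-D3(BJ)/def2-SVP plus 8.8 kcal/mol, allowing 1.3 kcal/mol (how far the span above reaches from its median); the margin is on the shift between the two levels alone, not on how accurate either level is.

Worked on this step, 3.4 kcal/mol plus 8.8 kcal/mol makes 12.2 kcal/mol; the value computed at ωB97M-V/def2-TZVP is 12.9 kcal/mol, a gap of 0.7 kcal/mol, inside the margin.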